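In the nitrone `c1ccc([N+:4](=[CH2:6])[O-:1])cc1`, the carbon end C6 is a bare methylene, the central nitrogen N4 carries a phenyl group, and O1 is the oxide oxygen. As drawn, N4 bears the formal positive charge and O1 the formal negative charge, and C6 is double-bonded to N4. The partner `C[C:3]#[C:2]CC#N` is an internal alkyne with a substituent at both ends of its triple bond: C3 bears a methyl group and C2 bears a cyanomethyl group, in which one saturated carbon stands between C2 and the cyano group.

C6 and O1 are the two ends that can bond to the alkyne, and the alkyne can present its carbons in two orientations. Path 2, `c1ccc([N+:4](=[CH2:6])[O-:1])cc1.C[C:3]#[C:2]CC#N>>C[C:3]1=[C:2](CC#N)[CH2:6][N:4](c2ccccc2)[O:1]1`, joins C6 to C2 and O1 to C3, so the bonds C6-C2 and O1-C3 form. Path 1, `c1ccc([N+:4](=[CH2:6])[O-:1])cc1.C[C:3]#[C:2]CC#N>>C[C:3]1=[C:2](CC#N)[O:1][N:4](c2ccccc2)[CH2:6]1`, joins C6 to C3 and O1 to C2, so the bonds C6-C3 and O1-C2 form. Both products contain a ring of five atoms, made up of O1, N4, C6 and the two former alkyne carbons. The C6-N4 bond drops to a single bond, and the triple bond between C2 and C3 becomes a double bond. In the product of path 2, the cyanomethyl group stands on the ring carbon bonded to C6 and the methyl group on the ring carbon bonded to O1. The product of path 1 has these two groups the other way round.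

From the structures one would expect the triple bond to be only mildly polarised, because the cyano group would act through induction across the saturated carbon. The forecaster reasoned that C2 would be the slightly more electron-poor end, and that the methyl group on C3 would push electron density the same way, but it probably had the polarity backwards, as both groups should shift the π electrons towards C2 and leave C3 the poorer end. It reasoned that the nitrone would react chiefly through its own filled orbital, but mistakenly put the larger lobe on C6, whereas in a nitrone that lobe is on the oxygen. From these premises the forecaster argued that pairing C6 with the supposedly electron-poor C2 would favour path 2. It argued that the larger cyanomethyl group would sit better beside the bare methylene C6 than beside the oxygen end next to the phenyl-bearing nitrogen. The forecaster expected that path 2 would have the lower barrier.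

Unless something else is named, an energy here is an electronic energy at ωB97M-V/def2-TZVP on geometries from B3LYP-D3(BJ)/def2-SVP in the gas phase and a barrier is counted from the separated molecules. Turning to the two barriers, the blind forecast that path 2 would have the lower barrier does not hold: the barrier in electronic energy above the separated molecules at ωB97M-V/def2-TZVP//B3LYP-D3(BJ)/def2-SVP in the gas phase on path 1, 9.1 kcal/mol, and that on path 2, 9.6 kcal/mol, are about the same. In the calculation, the barrier in electronic energy above the separated molecules at ωB97M-V/def2-TZVP//B3LYP-D3(BJ)/def2-SVP in the gas phase of path 2 and that of path 1 lie 0.5 kcal/mol apart, which counts as about the same. Path 1 and path 2 lie too close to name a winner.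

The two products are isomers, and each path has its own reaction energy. For the step as a whole, the calculation gives a reaction energy of -55.5 kcal/mol in electronic energy between the separate, relaxed molecules of the two sides at ωB97M-V/def2-TZVP//B3LYP-D3(BJ)/def2-SVP in the gas phase on path 2. Beside it stands a reaction energy of -54.5 kcal/mol in electronic energy between the separate, relaxed molecules of the two sides at ωB97M-V/def2-TZVP//B3LYP-D3(BJ)/def2-SVP in the gas phase on path 1.

At each transition state the reacting atoms C6, N4, O1, C2 and C3 form a ring of five atoms. The paths differ in the pairing of these atoms: C6 meets C2 on path 2 and C3 on path 1, while O1 meets C3 on path 2 and C2 on path 1. As the measure of how far each bond has come, bond orders are Wiberg bond orders in the IAO basis, at B3LYP-D3(BJ)/def2-SVP. Each path has two forming bonds to follow, beginning with those of path 2. C6-C2 stands at 34% of its change in bond order at the transition state of path 2, and O1-C3 stands at 26% of its change in bond order. The corresponding pair belongs to the other orientation: C6-C3 stands at 33% of its change in bond order at the transition state of path 1, and O1-C2 stands at 27% of its change in bond order. In terms of position along the reaction coordinate, the transition state is early in both paths. The two paths are about the same in the mean share of their change in bond order that the two forming bonds have made and the synchronicity, all at the transition state. Each of the two saddle points also carries a second barrier, and the barrier in electronic energy above the separated molecules at B3LYP-D3(BJ)/def2-SVP in the gas phase on path 1, 3.7 kcal/mol, and that on path 2, 3.8 kcal/mol, are about the same.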